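How high is the barrier of `[CH:4]#[N+:3][CH2-:6].COC(OC)[C:5]1=[CH:8]CCC1>>COC(OC)[C@:5]12CCC[C@H:8]1[CH2:6][N:3]=[CH:4]2`, and how does that number differ from one level of theory to the next?

Let us take the bonds one at a time. Two bonds form, C4-C5 and C6-C8, and none breaks. C5-C8 drops to a single bond, and N3-C4 drops from a triple to a double bond. Now look at the atoms at the ends of the new bonds. C4 is the carbon at the triple-bonded end of the left-hand molecule, and C6 is its methylene end, with the formal negative charge; N3 stands between them. C5 and C8 are the two alkene carbons of the five-membered ring of the other molecule, and C5 carries the carbon with the two methoxy groups. In the product the two rings share C5 and C8, and N3 stands in the new ring between C4 and C6.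

As drawn, from left to right, this step is a 1,3-dipolar cycloaddition of a nitrile ylide to an alkene.

The saddle point of this step and the minima on both sides were optimised at B3LYP-D3(BJ)/def2-SVP, and every other level here is a single point on those geometries. Three things are open. How high is the saddle point above the separated molecules? What does each other level give on those structures? And how large is the gap between each of them and the level of the geometry?

Now for the energies. Unless the sentence names something else, read every energy as electronic energy at B3LYP-D3(BJ)/def2-SVP in the gas phase and every barrier as measured from the separated molecules.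

We begin at the level of the geometry, where the calculation gives a barrier of 4.5 kcal/mol at B3LYP-D3(BJ)/def2-SVP in the gas phase, in electronic energy, above the separated molecules. Changing the basis set alone brings a barrier of 7.4 kcal/mol at B3LYP-D3(BJ)/def2-TZVP//B3LYP-D3(BJ)/def2-SVP in the gas phase, in electronic energy, above the separated molecules. The next two levels share one functional and differ in basis set. The first of them has a barrier of 4.0 kcal/mol at M06-2X/6-31G(d)//B3LYP-D3(BJ)/def2-SVP in the gas phase, in electronic energy, above the separated molecules. Its partner has a barrier of 7.7 kcal/mol at M06-2X/def2-TZVP//B3LYP-D3(BJ)/def2-SVP in the gas phase, in electronic energy, above the separated molecules. Another functional on the starting basis set yields a barrier of 3.8 kcal/mol at PBE0-D3(BJ)/def2-SVP//B3LYP-D3(BJ)/def2-SVP in the gas phase, in electronic energy, above the separated molecules. The remaining level assigns the saddle point a barrier of 9.5 kcal/mol at ωB97X-D/def2-TZVP//B3LYP-D3(BJ)/def2-SVP in the gas phase, in electronic energy, above the separated molecules.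

What about the far end of the path, the product against the starting molecules? In the same order of levels, the step begins with a reaction energy of -71.8 kcal/mol at B3LYP-D3(BJ)/def2-SVP in the gas phase, in electronic energy, between the separate, relaxed molecules of the two sides. Its basis-set partner has a reaction energy of -65.7 kcal/mol at B3LYP-D3(BJ)/def2-TZVP//B3LYP-D3(BJ)/def2-SVP in the gas phase, in electronic energy, between the separate, relaxed molecules of the two sides. The next pair opens with a reaction energy of -81.6 kcal/mol at M06-2X/6-31G(d)//B3LYP-D3(BJ)/def2-SVP in the gas phase, in electronic energy, between the separate, relaxed molecules of the two sides. That pair closes with a reaction energy of -73.6 kcal/mol at M06-2X/def2-TZVP//B3LYP-D3(BJ)/def2-SVP in the gas phase, in electronic energy, between the separate, relaxed molecules of the two sides. Next comes a reaction energy of -81.6 kcal/mol at PBE0-D3(BJ)/def2-SVP//B3LYP-D3(BJ)/def2-SVP in the gas phase, in electronic energy, between the separate, relaxed molecules of the two sides. The list of levels ends with a reaction energy of -75.2 kcal/mol at ωB97X-D/def2-TZVP//B3LYP-D3(BJ)/def2-SVP in the gas phase, in electronic energy, between the separate, relaxed molecules of the two sides.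

That leaves your second question, the gap in the barrier, taken level by level against the geometry's own. For the basis-set change, from B3LYP-D3(BJ)/def2-SVP to B3LYP-D3(BJ)/def2-TZVP//B3LYP-D3(BJ)/def2-SVP the barrier, counted from the separated molecules, rises by 2.9 kcal/mol; both barriers are in electronic energy in the gas phase. Turning to the next pair, from B3LYP-D3(BJ)/def2-SVP to M06-2X/6-31G(d)//B3LYP-D3(BJ)/def2-SVP the barrier, counted from the separated molecules, moves by 0.5 kcal/mol: the two values count as about the same; both barriers are in electronic energy in the gas phase. For its partner, from B3LYP-D3(BJ)/def2-SVP to M06-2X/def2-TZVP//B3LYP-D3(BJ)/def2-SVP the barrier, counted from the separated molecules, rises by 3.2 kcal/mol; both barriers are in electronic energy in the gas phase. With the other functional on the starting basis set, from B3LYP-D3(BJ)/def2-SVP to PBE0-D3(BJ)/def2-SVP//B3LYP-D3(BJ)/def2-SVP the barrier, counted from the separated molecules, moves by 0.7 kcal/mol: the two values count as about the same; both barriers are in electronic energy in the gas phase. For the remaining level, from B3LYP-D3(BJ)/def2-SVP to ωB97X-D/def2-TZVP//B3LYP-D3(BJ)/def2-SVP the barrier, counted from the separated molecules, rises by 5.0 kcal/mol; both barriers are in electronic energy in the gas phase.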